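In `C[C@@H]1C[C@H:2]2[CH:9]=[N:8][C@@H:4]1[N:6]=[N:7]2>>C[C@@H]1C[CH:2]=[CH:9][N:8]=[CH:4]1.[N:7]#[N:6]`, what is left once C2-N7 and N6-C4 have broken?

The step drawn here, read from left to right, is a retro-Diels-Alder loss of dinitrogen from the bicyclic adduct of an azine and an alkene.

The reactant is a bicycle with C2 and C4 as its bridgeheads, each carrying one hydrogen. Three bridges of two atoms join them: N7 and N6, linked by a double bond; C9 and N8, also linked by a double bond; and a methylene next to C2 with a methyl-bearing carbon next to C4. C2-N7 and N6-C4 are the two bonds that break, and no two atoms that were apart become bonded. N7 and N6 leave as dinitrogen, and N7-N6 rises to a triple bond. The other product is a six-membered ring with N8 as its one nitrogen. In that ring C2-C9 rises to a double bond, N8-C9 drops to a single bond, and C4-N8 rises to a double bond.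

One set of geometries, optimised at B3LYP-D3(BJ)/def2-SVP, serves both levels; by reaction energy is meant the difference between the separate, relaxed molecules of the two sides; all energies are electronic energies in the gas phase.

The reaction energy of this step is -30.0 kcal/mol at B3LYP-D3(BJ)/def2-SVP, -35.7 kcal/mol at B3LYP-D3(BJ)/def2-TZVP; that is a shift of -5.7 kcal/mol.

In this class, with 538 steps counted, the same change of level shifts the reaction energy by -5.9 kcal/mol in the median, by -6.4 kcal/mol to -5.3 kcal/mol in eight of ten; this step is among those counted and lies inside that span.

With a further step of this class in hand, take 5.9 kcal/mol off its reaction energy at B3LYP-D3(BJ)/def2-SVP to estimate the one at B3LYP-D3(BJ)/def2-TZVP, usually to within 0.6 kcal/mol, that span's farthest reach from its median; that margin is on the change of level alone.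

This step by the rule: -30.0 kcal/mol less 5.9 kcal/mol comes to -35.9 kcal/mol; the calculation at B3LYP-D3(BJ)/def2-TZVP has -35.7 kcal/mol; 0.2 kcal/mol apart, inside the margin.

How often such an estimate holds was counted on some computed cases of the class; for further cases it may hold less often.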